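The diene `C1CC12[CH:1]=[CH:8][CH:3]=[CH:6]2` is a five-membered ring with two double bonds, one between C1 and C8 and one between C3 and C6. Its fifth ring atom is a spiro carbon shared with a cyclopropane ring, and this carbon is bonded to both C1 and C6. Each end of the diene therefore stands next to the cyclopropane, while C8 and C3 carry hydrogen alone. The dienophile `C/[CH:5]=[CH:4]/C=O` has a trans double bond between C5 and C4. C5 bears a methyl group and C4 bears a formyl group.

The two molecules join end to end: C1-C5 forms and C6-C4 forms. C8-C3 rises to a double bond. C1-C8 drops to a single bond, C3-C6 drops to a single bond and C5-C4 drops to a single bond. No bond of the cyclopropane ring or of the formyl group is among the changes. The drawn product has a new six-membered ring, and the former spiro carbon spans C1 and C6 as a one-carbon bridge that still carries the cyclopropane.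

The two paths share these six bond changes and go by the names endo and exo. The endo path ends at `C[C@@H:5]1[C@@H:4](C=O)[C@H:6]2[CH:3]=[CH:8][C@@H:1]1C21CC1` and the exo path at `C[C@@H:5]1[C@@H:4](C=O)[C@@H:6]2[CH:3]=[CH:8][C@H:1]1C21CC1`, two structures that differ in the drawn configuration at C1 and C6. On each path the reacting atoms form a ring of six atoms at the transition state, and in each transition state the carbonyl of the formyl group is s-cis to the reacting C5-C4 double bond.

From the structures, the forecaster reasoned that the endo approach would bring the formyl group under the diene. Its carbonyl carbon could then overlap with the developing double bond between C3 and C8. The exo approach would give up that overlap and, the forecaster mistakenly thought, would aim the formyl and methyl groups toward the one-carbon bridge, though the groups are trans and only the formyl group points that way. The forecaster thought that the bridge would be a real obstacle here, because the two methylene groups of the cyclopropane should project over both faces of the diene. In the endo approach, the forecaster wrongly supposed, the formyl and methyl groups would both lie away from the bridge, where the cyclopropane should reach less, though in fact the methyl group then points toward the bridge. The forecaster judged that both effects would point the same way. The forecaster expected that the endo path would have the lower barrier.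

What follows is electronic energy at ωB97M-V/def2-TZVP on geometries from B3LYP-D3(BJ)/def2-SVP in the gas phase wherever nothing else is named, with each barrier counted from the separated molecules. The blind forecast that the endo path would have the lower barrier does not hold: the barrier in electronic energy above the separated molecules at ωB97M-V/def2-TZVP//B3LYP-D3(BJ)/def2-SVP in the gas phase on the exo path, 18.4 kcal/mol, and that on the endo path, 18.0 kcal/mol, are about the same. Set side by side, the barrier in electronic energy above the separated molecules at ωB97M-V/def2-TZVP//B3LYP-D3(BJ)/def2-SVP in the gas phase of the endo path and that of the exo path lie 0.4 kcal/mol apart, which counts as about the same. The endo path and the exo path lie too close to name a winner.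

The transition states come next, and by bond order is meant the Wiberg bond order in the IAO basis, at B3LYP-D3(BJ)/def2-SVP. The transition state is early in both paths. The two paths are about the same in the mean share of their change in bond order that the two forming bonds have made, the share of its change in bond order that C1-C5 has made and the share of its change in bond order that C6-C4 has made, all at the transition state.

Within each path the two new bonds can be set against each other. C1-C5 joins the ring to the methyl-bearing carbon, and C6-C4 joins it to the formyl-bearing carbon. At the exo transition state, C1-C5 is further along than C6-C4. At the endo transition state, C6-C4 is less advanced than C1-C5. One figure per path describes the pair of forming bonds, the synchronicity. The synchronicity at the endo transition state, 0.66, is smaller than that at the exo transition state, 0.72.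

Beyond the transition states lie the two bicyclic products. The reaction energy in electronic energy between the separate, relaxed molecules of the two sides at ωB97M-V/def2-TZVP//B3LYP-D3(BJ)/def2-SVP in the gas phase on the exo path, -23.1 kcal/mol, and that on the endo path, -22.4 kcal/mol, are about the same.

One further comparison concerns the two barriers. The barrier in electronic energy above the separated molecules at B3LYP-D3(BJ)/def2-SVP in the gas phase on the exo path, 12.0 kcal/mol, and that on the endo path, 12.2 kcal/mol, are about the same.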